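`C[N:7]([CH2:5][CH:3]=[CH2:9])[C:1](C(F)(F)F)=[CH2:6]`

Let us put the bonds on the board. C6-C9 forms and N7-C5 breaks, and those are the only two that are made or lost outright. Around them the double bonds change places as drawn: C1-N7 rises to a double bond, C5-C3 rises to a double bond, C6-C1 drops to a single bond, and C3-C9 drops to a single bond. We start from `C[N:7]([CH2:5][CH:3]=[CH2:9])[C:1](C(F)(F)F)=[CH2:6]`, where N7 carries a methyl group, the allyl chain and the vinyl carbon C1 with its trifluoromethyl group, and we end at `C/[N:7]=[C:1](/C(F)(F)F)[CH2:6][CH2:9][CH:3]=[CH2:5]`.

At the saddle point the reacting atoms form a ring of six atoms, in a chair shape. That geometry, and the minima on both sides, we optimise at B3LYP-D3(BJ)/def2-SVP; every other level is a single point on those structures.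

Now the questions. How high is the barrier, and by how much does that number differ when we hand the same structures to another level? Before any energy goes on the board, the convention: what follows is electronic energy at B3LYP-D3(BJ)/def2-SVP in the gas phase wherever nothing else is named, with each barrier counted from the reactant at its lowest located minimum.

We take the shifts level by level, beginning with the same basis set: in electronic energy in the gas phase, the change from B3LYP-D3(BJ)/def2-SVP to B3LYP/def2-SVP//B3LYP-D3(BJ)/def2-SVP raises the barrier, counted from the reactant at its lowest located minimum, by 2.9 kcal/mol. Next we keep the starting level's other ingredients and change the basis set: in electronic energy in the gas phase, the change from B3LYP-D3(BJ)/def2-SVP to B3LYP-D3(BJ)/def2-TZVP//B3LYP-D3(BJ)/def2-SVP lowers the barrier, counted from the reactant at its lowest located minimum, by 1.5 kcal/mol. Then we turn to a different family of levels: in electronic energy in the gas phase, the change from B3LYP-D3(BJ)/def2-SVP to M06-2X/6-311+G(d,p)//B3LYP-D3(BJ)/def2-SVP raises the barrier, counted from the reactant at its lowest located minimum, by 2.8 kcal/mol. With that same basis set we go on: in electronic energy in the gas phase, the change from B3LYP-D3(BJ)/def2-SVP to ωB97X-D/6-311+G(d,p)//B3LYP-D3(BJ)/def2-SVP raises the barrier, counted from the reactant at its lowest located minimum, by 4.2 kcal/mol. For the remaining level, in electronic energy in the gas phase, the change from B3LYP-D3(BJ)/def2-SVP to ωB97X-D/def2-SVP//B3LYP-D3(BJ)/def2-SVP raises the barrier, counted from the reactant at its lowest located minimum, by 6.3 kcal/mol.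

With the shifts written down, we can put the barriers themselves beside them: on the geometries optimised at B3LYP-D3(BJ)/def2-SVP, the saddle point's and those of the minima on both sides, the barrier in electronic energy above the reactant at its lowest located minimum in the gas phase comes to 34.1 kcal/mol at B3LYP-D3(BJ)/def2-SVP, 37.0 kcal/mol at B3LYP/def2-SVP, 32.7 kcal/mol at B3LYP-D3(BJ)/def2-TZVP, 36.9 kcal/mol at M06-2X/6-311+G(d,p), 38.3 kcal/mol at ωB97X-D/6-311+G(d,p) and 40.4 kcal/mol at ωB97X-D/def2-SVP.

What about the reaction energy of the step? At the geometry's own level we find a reaction energy of -5.4 kcal/mol in electronic energy between the separate, relaxed molecules of the two sides at B3LYP-D3(BJ)/def2-SVP in the gas phase. The single point beside it has a reaction energy of -5.5 kcal/mol in electronic energy between the separate, relaxed molecules of the two sides at B3LYP/def2-SVP//B3LYP-D3(BJ)/def2-SVP in the gas phase. Then comes a reaction energy of -6.5 kcal/mol in electronic energy between the separate, relaxed molecules of the two sides at B3LYP-D3(BJ)/def2-TZVP//B3LYP-D3(BJ)/def2-SVP in the gas phase. The next line on the board holds a reaction energy of -5.6 kcal/mol in electronic energy between the separate, relaxed molecules of the two sides at M06-2X/6-311+G(d,p)//B3LYP-D3(BJ)/def2-SVP in the gas phase. Under it we write a reaction energy of -7.7 kcal/mol in electronic energy between the separate, relaxed molecules of the two sides at ωB97X-D/6-311+G(d,p)//B3LYP-D3(BJ)/def2-SVP in the gas phase. The final entry is a reaction energy of -6.4 kcal/mol in electronic energy between the separate, relaxed molecules of the two sides at ωB97X-D/def2-SVP//B3LYP-D3(BJ)/def2-SVP in the gas phase.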